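What does this step do to its atoms, and how high is its barrier? Let us begin with the drawing, `C/[N:3]=[C:2](\C)[C:9](=O)[O:4]N>>C[N:3]1[C:9](=O)[C:2]1(C)[O:4]N`: C2 carries a methyl group and stands doubly bonded to N3, which carries a methyl group too, and C2 is also joined to C9, the carbon of a carbonyl group, whose single-bonded oxygen O4 bears an amino group. In this step a carbon-nitrogen bond forms, a carbon-oxygen bond forms, a carbon-oxygen bond breaks and a carbon-nitrogen double bond becomes a single bond; the steps of its class, steps that start from one molecule, taken from a public data set and computed anew, all share this pattern of bonds between the same elements. Of a structure only the changing bonds, and which of them have an atom in common, decide on membership; 9 non-hydrogen atoms is the largest member's size. Now take the bonds by their labels. The reactant is an open chain with no ring in it, and both molecules are neutral as drawn. C9-O4 breaks, and C9 loses the oxygen that ties the amino group to it. C2-O4 forms, giving that oxygen a new carbon partner. C9-N3 forms, joining the carbonyl carbon to the imine nitrogen, and C2-N3 drops to a single bond. At the saddle point the reacting atoms form a ring of four atoms. New in the product is a ring of three atoms, N3, C2 and C9, with a carbonyl group at C9, and C2 now bears the aminooxy group beside its methyl group. The geometries come from B3LYP-D3(BJ)/def2-SVP; the barriers, electronic energies in the gas phase, count from the minimum at the reactant end of the path. From B3LYP-D3(BJ)/def2-SVP to ωB97M-V/def2-TZVP this step's barrier goes from 74.1 kcal/mol to 76.7 kcal/mol: by +2.6 kcal/mol. Its class, 74 steps computed alike, has a median of +0.9 kcal/mol for that change, with eight of ten from -3.3 kcal/mol to +3.1 kcal/mol: this step lies inside that span. A median move of +0.9 kcal/mol is less than the scatter around it: the allowance counts for more than the median; for a next step of this class computed alike, add the class's median to its barrier at B3LYP-D3(BJ)/def2-SVP and allow 4.2 kcal/mol either way for the barrier at ωB97M-V/def2-TZVP: the sum lay that near in eight of ten or more of the steps counted. With nothing added this step's barriers at B3LYP-D3(BJ)/def2-SVP and at ωB97M-V/def2-TZVP lie 2.6 kcal/mol apart; with the median added the sum reads 75.0 kcal/mol and misses by 1.7 kcal/mol: within the allowance. This step is one of the 74 steps counted.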